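The cyclobutyl member: `F[B-:5](F)([CH2:8][CH:2]=[CH2:4])[N+:3](C1CCC1)=[CH2:1]>>F[B:5](F)[N:3](C1CCC1)[CH2:1][CH2:4][CH:2]=[CH2:8]`. The isopropyl member: `CC(C)[N+:3]([B-:5](F)(F)[CH2:8][CH:2]=[CH2:4])=[CH2:1]>>CC(C)[N:3]([B:5](F)F)[CH2:1][CH2:4][CH:2]=[CH2:8]`.

Read from left to right, both reactions drawn here are of one class: each is a transfer of the allyl group from boron to the imine carbon within the adduct of an allylborane with an imine, over a ring of six, giving an aminoborane.

The cyclobutyl member differs from the isopropyl member at one position, the group on N3. In the cyclobutyl member this group is a ring of four carbons, joined to N3 through one ring carbon; in the isopropyl member it is a carbon bearing two methyl groups. In each reactant, N3 carries a positive formal charge and is double-bonded to the methylene carbon C1. N3 is also bonded to B5, which carries a negative formal charge, two fluorines and the allyl chain C8-C2-C4, with C2 and C4 joined by a double bond. In both reactions, a new bond C4-C1 forms and C8-B5 breaks. C2-C8 rises to a double bond, C4-C2 drops to a single bond, and N3-C1 drops to a single bond. The varied group is bonded to N3, which keeps its three neighbours; N3 stands next to C1, which gains a bond, and to B5, which loses one. Each product is a neutral aminoborane: N3 holds the varied group, the boron B5 with its two fluorines, and a chain of four carbons, C1-C4-C2-C8, that ends in the C2-C8 double bond.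

For either member a barrier is the height above the reactant at its lowest located minimum; which barrier is the lower is said only for gaps over 1.0 kcal/mol; one set of geometries, from B3LYP-D3(BJ)/def2-SVP, serves both levels; the barriers are given in electronic energy, in the gas phase. The members are compared by their boat transition states, and the chair ones are left out.

The cyclobutyl member's barrier stands at 16.1 kcal/mol and the isopropyl member's at 14.7 kcal/mol at B3LYP/def2-SVP: the two lie 1.4 kcal/mol apart, and the isopropyl member has the lower barrier.

The barriers at B3LYP-D3(BJ)/def2-SVP are 13.7 kcal/mol for the cyclobutyl member and 12.5 kcal/mol for the isopropyl member, a gap of 1.2 kcal/mol with the isopropyl member as the lower.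

Set against B3LYP/def2-SVP, B3LYP-D3(BJ)/def2-SVP moves the cyclobutyl member's barrier by -2.4 kcal/mol and the isopropyl member's by -2.2 kcal/mol; the gap, the isopropyl member's barrier less the cyclobutyl member's, goes from -1.4 kcal/mol to -1.2 kcal/mol: a move of 0.2 kcal/mol.

Over 101 counted pairs, made of 97 reactions of this class, by size, the median move is 1.5 kcal/mol for a barrier and 0.3 kcal/mol for a gap, and eight gaps of ten move by 1.1 kcal/mol or less; where the gap is called at B3LYP/def2-SVP, in 73 pairs, the order holds at B3LYP-D3(BJ)/def2-SVP in 64, turns in none and is too close to call in 9; the count takes in this pair too.

If a further pair of this class is in question, the estimate of the gap at B3LYP-D3(BJ)/def2-SVP is the gap at B3LYP/def2-SVP, to within 1.1 kcal/mol in eight cases of ten; a single barrier is another matter: its median move, 1.5 kcal/mol, is at least twice the gap's, 0.3 kcal/mol; these numbers leave aside how near either level comes to the truth.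

This pair's own move of the gap, 0.2 kcal/mol, lies within the 1.1 kcal/mol that covers eight cases of ten; the pair's order holds: the isopropyl member has the lower barrier at B3LYP/def2-SVP and at B3LYP-D3(BJ)/def2-SVP.

How often such an estimate holds was counted on some computed cases of the class; for further cases it may hold less often.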